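Notes on this step, as drawn: `[H]/N=[CH:3]/[CH2:5]/[N:1]=[CH:4]\C>>[H]/N=[CH:3]/[N+:1](=[CH:4]/C)[CH2-:5]`. C5 is a methylene carbon with an imine on each side: the carbon end of one, C3, and the nitrogen end of the other, N1. Sorted by what happens to the bonds, this step stands with steps that start from one molecule, from two public data sets, recomputed at one level, in which likewise a carbon-nitrogen bond forms and a carbon-carbon bond breaks. For the class it counts which bonds change and which of them share an atom, nothing else in the molecule; no member has more than 10 non-hydrogen atoms.

The reactant is one open chain carrying two carbon-nitrogen double bonds, and it has no formal charges. C3 bears a hydrogen and is doubly bonded to a nitrogen that has its own hydrogen. N1 is doubly bonded to C4, and C4 bears a hydrogen and a methyl group. C3-N1 forms and C5-C3 breaks, and C3, with its imine nitrogen, leaves C5 and ends up on N1. The bond that forms and the bond that breaks share C3. In the product N1 bears three carbons, C3, C4 and C5, and a formal positive charge. C5 is a methylene end with a formal negative charge, and N1 is its sole heavy neighbour. The product is neutral overall, with its two formal charges on neighbouring atoms.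

The two barriers are taken from the minimum at the reactant end of the path; one level serves throughout, B3LYP-D3(BJ)/def2-SVP in the gas phase, for geometries and harmonic frequencies too; in this class one molecule passes through the saddle point. A barrier with zero-point energy is the electronic barrier plus the change in the energy that vibrations retain at absolute zero. A correction of -1.8 kcal/mol leads from this step's barrier of 59.2 kcal/mol in electronic energy to 57.4 kcal/mol with zero-point energy. 250 steps counted for the class: a median correction of -2.1 kcal/mol, four in five between -3.1 kcal/mol and -1.7 kcal/mol; this step's correction lies inside that range. With 2.1 kcal/mol taken off, the electronic barrier met the barrier with zero-point energy within 1.0 kcal/mol in at least four of five counted steps; the same serves for a further step of the class. What the median correction gives here, 57.1 kcal/mol, misses the computed 57.4 kcal/mol by 0.3 kcal/mol: inside the margin.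

How often such an estimate holds was counted on some computed cases of the class; for further cases it may hold less often.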